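Begin with what the forecaster could see, and what not. It had the two structures, the bonds that change, the level and the medium; it had no number from any calculation. You stand in the same place now. Look at the step as drawn: `CC[N:4](/[CH:6]=[N:5]/c1cc(F)cc(F)c1)[C:1](C)=O>>CC/[N:4]=[CH:6]/[N:5](c1cc(F)cc(F)c1)[C:1](C)=O`.

Read it from the left. N4 carries the ethyl group, the acetyl group through C1, and C6. C6 bears one hydrogen and is double-bonded to N5, and N5 carries the phenyl ring with its two fluorine atoms. On the right the acetyl group stands on N5, and the ethyl-bearing N4 is double-bonded to C6. What has to change? C1-N5 forms and C1-N4 breaks, while N4-C6 rises to a double bond and C6-N5 drops to a single bond.

As drawn, from left to right, this step is a 1,3-shift of an acyl group between the two nitrogens of an amidine.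

What would you forecast from this alone? The forecaster reasoned that N5 would be a weak nucleophile, because its lone pair should be partly drawn into the fluorinated ring. It reasoned that the ethyl-bearing N4 would be the better donor of the two, and that the acyl group would be moving toward the poorer one. The forecaster judged that the step would get little thermodynamic push. From that it concluded that the transition state should be central. The forecaster expected C1-N4 and C1-N5 to be stretched at that point and of similar length, with the forming C1-N5 marginally the longer. The forecaster argued that the tight cyclic passage of the acyl group and the loss of amide conjugation at C1 should make up the barrier. It guessed a figure for that barrier and for each of the two lengths.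

Now open the calculation. How high is the climb? Unless something else is named, an energy here is an electronic energy at B3LYP-D3(BJ)/def2-SVP in the gas phase and a barrier is counted from the reactant at its lowest located minimum. The step comes out with a 39.0 kcal/mol barrier at B3LYP-D3(BJ)/def2-SVP in the gas phase, in electronic energy, above the reactant at its lowest located minimum. The blind forecast of 30.0 kcal/mol for the barrier in electronic energy above the reactant at its lowest located minimum at B3LYP-D3(BJ)/def2-SVP in the gas phase was 9.0 kcal/mol too low. And where does the path end? For the product the calculation has a reaction energy of 7.0 kcal/mol at B3LYP-D3(BJ)/def2-SVP in the gas phase, in electronic energy, between the reactant and the product, each at its lowest located minimum.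

Next, the saddle point. The optimised structure has a single imaginary frequency of 313i cm-1. Take the two ends of the path for scale: C1-N4 at 1.42 Å at the reactant end of the path and C1-N5 at 1.42 Å at the product end of the path. What of the forming bond? Here you find C1-N5 at 1.78 Å at the transition state. The forecast of 1.96 Å for C1-N5 was 0.18 Å too long. And the breaking bond? The same structure shows C1-N4 at 1.80 Å. The forecast of 1.90 Å for C1-N4 was 0.10 Å too long, which counts as a hit.

How far has each bond come? By bond order is meant the Wiberg bond order in the IAO basis, by charge the IAO charge. Take the bonds in pairs. The acyl carbon shows a C1-N5 bond order of 0.53 at the transition state and a C1-N4 bond order of 0.51. Around C6 you find an N4-C6 bond order of 1.54 and a C6-N5 bond order of 1.36.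

What about the atoms themselves? Take the arriving nitrogen: N5 with a charge of -0.32 e at the reactant end of the path, against N5 with a charge of -0.23 e at the transition state. For the departing nitrogen you read N4 with a charge of -0.16 e at the reactant end of the path, against N4 with a charge of -0.23 e at the transition state. The acyl carbon has C1 with a charge of 0.43 e at the reactant end of the path, against C1 with a charge of 0.45 e at the transition state.

And the motion across the saddle point? C1-N5 makes up 39% of the stretching of the two forming and breaking bonds in the imaginary mode, while C1-N4 makes up 61% of the stretching of the two forming and breaking bonds in the imaginary mode.

Last, the position of the saddle point along the path. C1-N5 stands at 50% of its change in bond order at the transition state, and C1-N4 stands at 53% of its change in bond order. The two forming and breaking bonds have made 51% of their change in bond order on average. The blind forecast that the transition state would be central holds: the saddle point is central.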